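`O(c1c([cH:4][c:6](-[c:3]2[cH:9]s[cH:11][c:12]2-[c:8]2[cH:10]ccc3ncc[cH:7][c:2]32)cc1OC)OC)C`

We start at C12-C8, the bond that joins the thiophene to the quinoline carbon beside the ring fusion, with a trimethoxyphenyl ring on the neighbouring carbon of the thiophene. Here is the whole molecule on the board: `O(c1c([cH:4][c:6](-[c:3]2[cH:9]s[cH:11][c:12]2-[c:8]2[cH:10]ccc3ncc[cH:7][c:2]32)cc1OC)OC)C`

The step is a rotation about the bond linking two aromatic rings, by way of the flat form. Of the four atoms beside the axis, C2 belongs to a fused ring, C10 bears a hydrogen, C3 bears an aryl ring and C11 bears a hydrogen. The structures and energies come from a neural network potential, OrbMol v2. In the flat form C3 lines up with C10, and C11 with C2. Only this passage was computed, not the one that brings C3 past C2.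

The forecaster read this as a biaryl hindered on both edges, with H7 on the quinoline projecting toward the bond much as a peri hydrogen does in a substituted naphthalene. The flat passage seemed to pair small with large, H11 meeting H7 and the aryl on C3 meeting H10, and that looked like the easier of the routes, as the aryl never had to pass the peri hydrogen. Both edges would still be strained at once, the hydrogen pair costing what a peri contact costs and the aryl against H10 adding more, though that ring could stand nearly perpendicular, present its face and bend away. The forecaster counted on the wide outer angles of the thiophene to splay C3 and C11 away from the quinoline, with bond stretching and out-of-plane bending relieving part of the rest. That reasoning pointed to a moderate barrier, clearly above that of a plain aryl-naphthalene and well below a true atropisomer lock. For the start, the forecaster pictured the quinoline strongly twisted but short of perpendicular, held by some face-to-face attraction to the neighbouring aryl.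

Numbers mean gas-phase electronic energy, counted from the starting form, where nothing else is named. Along the path we locate a saddle point 14.9 kcal/mol above the start in electronic energy and a barrier of 15.7 kcal/mol in free energy at 298 K, low modes treated after Grimme. The path started from one initial conformer. For the barrier in electronic energy the guess came to 13.0 kcal/mol, 1.9 kcal/mol too low. The end lies at 0.0 kcal/mol in electronic energy against the start, which counts as level, and in free energy at 298 K the end lies at 0.0 kcal/mol against the start.

Now we walk through the geometry. The twist about C12-C8 reads 6° at the transition state, against about 75° in the first minimum and about 70° in the second minimum. The forecast of 66° for the twist at the start was about 9° too narrow. At the saddle point the dihedral angle C3-C12-C8-C2 comes to 171°. We label C6 as the aryl carbon bonded to C3, and we find H10 on C10. On the edge where C3 faces C10, the closest contact at the saddle point is C6···H10 at 2.17 Å, and where C11 passes C2, H11···H7 closes to 1.70 Å in the transition state. C6-C3 turns as well on the way. C12-C8 moves from 1.49 Å in the first minimum to 1.50 Å in the transition state and to 1.49 Å in the second minimum. The angle C11-C12-C8 passes from 124° through 126° at the saddle point to 124°. The potential imitates ωB97M-V/def2-TZVPD.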